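`C[N+:6]([C-:7](c1ccc(Cl)cc1)[CH:9]=[CH2:3])=[CH2:2]>>C[N:6]1[C:7](c2ccc(Cl)cc2)=[CH:9][CH2:3][CH2:2]1`

`C[N+:6]([C-:7](c1ccccc1F)[CH:9]=[CH2:3])=[CH2:2]>>C[N:6]1[C:7](c2ccccc2F)=[CH:9][CH2:3][CH2:2]1`

Read from left to right, both reactions drawn here are of one class: each is a 1,5-electrocyclisation of a C-vinyl azomethine ylide.

The single change between the two structures is the aryl group on C7: the 4-chlorophenyl member has chlorine on the ring carbon opposite the carbon bonded to C7, and the 2-fluorophenyl member has fluorine on a ring carbon next to the carbon bonded to C7. Each reactant holds an open chain of five atoms: C2, N6, C7, C9 and C3. N6 bears a formal plus charge and a methyl group, and it is double-bonded to the methylene carbon C2. C7 bears a formal minus charge, the aryl group and the vinyl group, whose carbons are C9 and C3. In both reactions the two ends of the chain join, and the new bond C2-C3 forms. In the same step N6-C2 drops to a single bond, C9-C3 drops to a single bond and C7-C9 rises to a double bond. The aryl group stands on neither end of the new bond: C7 is the middle atom of the chain, two bonds from C2 and two bonds from C3. Each product is a neutral five-membered ring with one nitrogen atom, and the aryl group sits on the ring carbon beside that nitrogen.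

Electronic energy and the gas phase apply to every barrier here; which barrier is the lower is said only for gaps over 1.0 kcal/mol; both levels use one set of geometries, optimised at B3LYP-D3(BJ)/def2-SVP; both members' barriers are counted from the reactant at its lowest located minimum.

The 4-chlorophenyl member comes to a barrier of 10.7 kcal/mol at B3LYP-D3(BJ)/def2-SVP, the 2-fluorophenyl member to one of 12.0 kcal/mol: the two lie 1.3 kcal/mol apart, and the 4-chlorophenyl member has the lower barrier.

For the 4-chlorophenyl member the barrier at B3LYP-D3(BJ)/def2-TZVP is 11.1 kcal/mol, for the 2-fluorophenyl member it is 12.2 kcal/mol; between the two lies a gap of 1.1 kcal/mol, the 4-chlorophenyl member being the lower.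

Going from B3LYP-D3(BJ)/def2-SVP to B3LYP-D3(BJ)/def2-TZVP, the barrier of the 4-chlorophenyl member moves by +0.4 kcal/mol, that of the 2-fluorophenyl member by +0.2 kcal/mol; with its sign, as the 2-fluorophenyl member's barrier less the 4-chlorophenyl member's, the gap reads +1.3 kcal/mol and then +1.1 kcal/mol: a move of 0.2 kcal/mol.

Over 123 counted pairs, made of 79 reactions of this class, a gap moves by 0.2 kcal/mol in the median where a barrier moves by 0.7 kcal/mol (sizes alone), and by 0.4 kcal/mol or less in eight pairs of ten; 61 of the pairs have a gap that is called at B3LYP-D3(BJ)/def2-SVP: at B3LYP-D3(BJ)/def2-TZVP the order is kept in 55 of these, turned round in none and too close to call in 6; this pair is one of those counted.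

When a further pair of the class is taken up, take the gap at B3LYP-D3(BJ)/def2-SVP as the estimate of the gap at B3LYP-D3(BJ)/def2-TZVP, usually to within 0.4 kcal/mol; the barriers themselves move at least twice as far: 0.7 kcal/mol in the median against 0.2 kcal/mol; how true either level is lies outside these numbers.

For this pair the gap's move is 0.2 kcal/mol: within the 0.4 kcal/mol that covers eight cases of ten; the 4-chlorophenyl member has the lower barrier at B3LYP-D3(BJ)/def2-SVP and at B3LYP-D3(BJ)/def2-TZVP alike: the order holds.

How often such an estimate holds was counted on some computed cases of the class; for further cases it may hold less often.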